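I start with the drawing and nothing else. The bromo member reads `Br/[CH:8]=[CH:1]/[CH:5]=[CH2:7].C/[CH:6]=[CH:3]/C=O>>C[C@H:6]1[CH2:7][CH:5]=[CH:1][C@H:8](Br)[C@@H:3]1C=O`. I take the diene `Br/[CH:8]=[CH:1]/[CH:5]=[CH2:7]` and walk along its chain. C8 bears the bromine. C1 and C5 are the inner carbons, each with one hydrogen and no group. C7 is a bare methylene end. Now the dienophile `C/[CH:6]=[CH:3]/C=O`. C6 bears a methyl group. C3 bears the formyl group. Each carbon of the reacting double bond carries one group, and the two groups differ.

Which bonds must change? C7 meets C6, and C8 meets C3. Two bonds form, C7-C6 and C8-C3. At the transition state the reacting atoms form a ring of six atoms: C1, C5, C7, C6, C3 and C8. Inside that ring, C5-C1 rises to a double bond. C7-C5 drops to a single bond. C1-C8 drops to a single bond. C6-C3 drops to a single bond as well. I check this against the product `C[C@H:6]1[CH2:7][CH:5]=[CH:1][C@H:8](Br)[C@@H:3]1C=O`, which has a six-membered carbon ring with one double bond. C3 and C8 are neighbours in that ring. The bromine and the formyl group end up on adjacent ring carbons.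

What varies? Only the group on C8. The other three dienes are `C=C/C=C/SC` for the methylthio member, `C=C/C=C/[N+](=O)[O-]` for the nitro member and `C=C/C=C/C(F)(F)F` for the trifluoromethyl member. The dienophile stays the same in all four. The varied group sits directly on a reacting atom, on the diene terminus that meets C3.

I sort the groups by what I can see. In the bromo member, a bromine atom is bonded to C8 and nothing lies beyond it. In the methylthio member, a sulfur atom is bonded to C8 and one methyl group lies beyond it. That is my first pair: the atom on C8 carries at most one further group. In the nitro member, a nitrogen is bonded to C8 and carries two oxygens, with a formal positive charge on the nitrogen and a formal negative charge on one oxygen. In the trifluoromethyl member, a carbon is bonded to C8 and carries three fluorines. That is my second pair: the atom on C8 carries several atoms of oxygen or fluorine.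

Next I ask what one could have said from these structures alone. The forecaster reasoned that the dienophile was electron-poor and that a diene rich in electrons at its ends would react faster. The methylthio group was expected to give electrons through its lone pairs and to give the lowest barrier. The forecaster judged that bromine would be roughly neutral overall and expected it to stand in the middle. The trifluoromethyl group should slow the reaction by drawing electrons away and by its size. The forecaster thought that the nitro group would be the strongest withdrawer and expected from it the highest barrier.

Now I need the energies, and I fix their terms. The level is ωB97M-V/def2-TZVP//B3LYP-D3(BJ)/def2-SVP in the gas phase, the energies are given in electronic energy and a barrier is counted from the separated molecules, unless something else is named. How high is each climb? The blind forecast that the barriers would rise in the order the methylthio member, the bromo member, the trifluoromethyl member and the nitro member holds as far as the calculation tells them apart: in rising order of the barrier in electronic energy above the separated molecules at ωB97M-V/def2-TZVP//B3LYP-D3(BJ)/def2-SVP in the gas phase: the methylthio member, 15.7 kcal/mol; the nitro member, 18.2 kcal/mol, and the bromo member, 18.5 kcal/mol, and the trifluoromethyl member, 18.7 kcal/mol, about the same. Across the members I note a range of 3.0 kcal/mol between the lowest and the highest value of the barrier in electronic energy above the separated molecules at ωB97M-V/def2-TZVP//B3LYP-D3(BJ)/def2-SVP in the gas phase in the series.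

What else changes from member to member? I take one quantity at a time, and the reaction energy comes up here. The calculation gives a reaction energy of -42.6 kcal/mol in electronic energy between the separate, relaxed molecules of the two sides at ωB97M-V/def2-TZVP//B3LYP-D3(BJ)/def2-SVP in the gas phase for the bromo member. Beside it stands a reaction energy of -40.2 kcal/mol in electronic energy between the separate, relaxed molecules of the two sides at ωB97M-V/def2-TZVP//B3LYP-D3(BJ)/def2-SVP in the gas phase for the methylthio member. Then I read a reaction energy of -42.0 kcal/mol in electronic energy between the separate, relaxed molecules of the two sides at ωB97M-V/def2-TZVP//B3LYP-D3(BJ)/def2-SVP in the gas phase for the nitro member. And there is a reaction energy of -41.0 kcal/mol in electronic energy between the separate, relaxed molecules of the two sides at ωB97M-V/def2-TZVP//B3LYP-D3(BJ)/def2-SVP in the gas phase for the trifluoromethyl member.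

Now I go to the saddle point itself. Bond orders are Wiberg bond orders in the IAO basis and charges are IAO charges, at B3LYP-D3(BJ)/def2-SVP. The transition state is early in all four members.

I begin with C8, the atom that carries the varied group. In rising order of the charge on C8 at the transition state: the methylthio member, -0.24 e; the bromo member, -0.19 e, and the trifluoromethyl member, -0.18 e, about the same; the nitro member, -0.09 e. Its partner in the new bond is C3, the atom with the formyl group. The optimised structures have C3 with a charge of -0.22 e at the transition state of the methylthio member, and beside it C3 with a charge of -0.20 e at the transition state of the bromo member. The remaining pair shows C3 with a charge of -0.18 e at the transition state of the trifluoromethyl member and C3 with a charge of -0.17 e at the transition state of the nitro member.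

How long is the C7-C6 contact at the saddle point? I find C7-C6 at 1.99 Å at the transition state of the methylthio member and C7-C6 at 2.03 Å at the transition state of the bromo member. Then come C7-C6 at 2.06 Å at the transition state of the trifluoromethyl member and C7-C6 at 2.07 Å at the transition state of the nitro member.

How far have the two new bonds come? I go through the members one at a time and keep each pair of bonds together. C7-C6 has covered 51% of the way to its product bond order at the transition state of the methylthio member, and C8-C3 has covered 17% of the way to its product bond order. In the same way, C7-C6 has covered 49% of the way to its product bond order at the transition state of the bromo member, and C8-C3 has covered 22% of the way to its product bond order. Then C7-C6 has covered 47% of the way to its product bond order at the transition state of the nitro member, and C8-C3 has covered 24% of the way to its product bond order. C7-C6 has covered 47% of the way to its product bond order at the transition state of the trifluoromethyl member, and C8-C3 has covered 25% of the way to its product bond order.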